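`CC[C@]1(C(=O)OC)C[C@H:6]2[C:1](=O)[O:3][C@@H:9]1[CH:8]=[CH:4]2`

Take a look at the drawing with me. C9 carries the ring oxygen O3 and stands next to a quaternary carbon that bears an ethyl group and a methyl ester group. C6 carries the carbonyl carbon C1 and stands next to a methylene group. C1 and O3 are joined to each other, so together they form a lactone bridge between C6 and C9. You also have C4 on C6 and C8 on C9, with a double bond between C4 and C8. The carbon ring as drawn has six members.

Here is the step: `CC[C@]1(C(=O)OC)C[C@H:6]2[C:1](=O)[O:3][C@@H:9]1[CH:8]=[CH:4]2>>O=[C:1]=[O:3].CC[C@]1(C(=O)OC)C[CH:6]=[CH:4][CH:8]=[CH:9]1`. The step drawn here, read from left to right, is a retro-Diels-Alder loss of carbon dioxide from the bicyclic adduct of a 2-pyrone and an alkene. Which bonds change? C6-C1 and C9-O3 break, and C1 leaves with O3 as carbon dioxide. O3-C1 rises to a double bond. In the ring, C6-C4 and C8-C9 each rise to a double bond, and C4-C8 drops to a single bond.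

What should happen as these bonds go? The forecaster reasoned that both cleavages were coupled through one electron circuit. That picture should give a single transition state and no intermediate. The forecaster thought that C9-O3 was the weaker of the two bonds. It argued that the lone pairs on O3 would assist that cleavage. It reasoned that the neighbouring quaternary carbon would favour stretching C9-O3 as well. The forecaster concluded that C9-O3 would lead and C6-C1 would follow. The forecaster expected a strong driving force from the release of carbon dioxide and the new conjugated diene. The forecaster judged that the transition state would be central. It guessed a figure for the barrier as well.

Now follow the path from the reactant end. What follows is electronic energy at B3LYP-D3(BJ)/def2-SVP in the gas phase wherever nothing else is named, with each barrier counted from the minimum at the reactant end of the path. By bond order is meant the Wiberg bond order in the IAO basis, by charge the IAO charge. Put your finger on C6-C1 and C9-O3: at 24% of the stretch of the path in which the bonds change the electronic energy at B3LYP-D3(BJ)/def2-SVP in the gas phase is 21.5 kcal/mol above the minimum at the reactant end of the path, with C6-C1 at 1.57 Å (bond order 0.87), C9-O3 at 1.90 Å (0.62).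

Where does the transition state lie? The transition state lies at 51% of the stretch of the path in which the bonds change. As for its position, the blind forecast that the transition state would be central holds: judged by how far the bond changes have come at the transition state, 53% on average (under 40% early, over 60% late), the transition state is central; the per cent of the stretch says where it lies on the way, which is another measure.

Do C9-O3 and C6-C1 change together or one after the other? The blind forecast that C9-O3 would change before C6-C1 along the path holds: along the path C6-C1 lags behind C9-O3. C9-O3 reaches half of its change at 38% of the stretch of the path in which the bonds change, and C6-C1 reaches half of its change at 60% of that stretch. The blind forecast that the path would run in one stage holds: along the path the bonds change in one stage.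

How high is the pass? The climb comes out as a barrier of 37.0 kcal/mol in electronic energy above the minimum at the reactant end of the path at ωB97M-V/def2-TZVP//B3LYP-D3(BJ)/def2-SVP in the gas phase. Beside it stands a barrier of 30.0 kcal/mol in electronic energy above the minimum at the reactant end of the path at B3LYP-D3(BJ)/def2-SVP in the gas phase. The blind forecast of 32.0 kcal/mol for the barrier in electronic energy above the minimum at the reactant end of the path at B3LYP-D3(BJ)/def2-SVP in the gas phase came out 2.0 kcal/mol too high, which counts as a hit.

Look once more at C6-C1 and C9-O3: at 100% of the stretch of the path in which the bonds change the electronic energy at B3LYP-D3(BJ)/def2-SVP in the gas phase is 8.5 kcal/mol above the minimum at the reactant end of the path, with C6-C1 at 2.39 Å (bond order 0.08), C9-O3 at 2.50 Å (0.02). The point at 100% of that stretch is not the path's end: its energy stands 19.8 kcal/mol above the minimum at the product end of the path. The calculation gives a -11.3 kcal/mol reaction energy in electronic energy between the minima at the two ends of the path at B3LYP-D3(BJ)/def2-SVP in the gas phase.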